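In the reaction as drawn, `C[B:2](C)[C@H:7]1[CH:3]=[CH:5][CH:4]=[C:1]1c1ccc(F)cc1>>C[B:2](C)[C@@H:3]1[CH:7]=[C:1](c2ccc(F)cc2)[CH:4]=[CH:5]1`, a dimethylboryl group and a para-fluorophenyl group stand on neighbouring carbons of a five-membered ring. As drawn, from left to right, this step is a [1,5]-sigmatropic shift of a boryl group around a cyclopentadiene ring.

The reactant is a neutral cyclopentadiene whose ring runs C7, C3, C5, C4, C1 and closes back onto C7. C7 is the one saturated ring carbon. It bears a hydrogen and the boron atom B2, and B2 carries the two methyl groups, which leaves boron with three carbon neighbours. The ring double bonds are C3-C5 and C4-C1, and the single bond C5-C4 joins them. C7 has two ring neighbours: C1, which bears the para-fluorophenyl group and no hydrogen, and C3, which bears one hydrogen. C5 and C4 also bear one hydrogen each. The fluorine stands para to the bond that joins the aryl ring to C1.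

The B2-C3 bond forms and the B2-C7 bond breaks, so boron exchanges one ring carbon for the adjacent one. The four ring bonds on the list of changes alternate around the same carbon framework. C7-C1 rises to a double bond. C5-C4 rises to a double bond. C3-C5 drops to a single bond. C4-C1 drops to a single bond. The methyl groups stay on boron, and the aryl group stays on C1.

The product is again a cyclopentadiene, and its saturated ring carbon is C3, which bears a hydrogen and the dimethylboryl group. The boron-bearing carbon and the aryl-bearing carbon are no longer ring neighbours, because C7 now stands between them.

Counted from the reactant at its lowest located minimum; in this class one molecule passes through the saddle point; all at B3LYP-D3(BJ)/def2-SVP, geometries and harmonic frequencies too, as an ideal gas at 298.15 K and 1 atm. From electronic to Gibbs free energy a barrier adds three changes: zero-point energy, thermal enthalpy, and entropy times minus the temperature. The barrier goes from 4.6 kcal/mol in electronic energy to 5.3 kcal/mol in free energy: by +0.7 kcal/mol. By itself the entropy term is +1.4 kcal/mol: on one molecule's way to the saddle point, translation and nearly all rotation stay as they were. Four in five of 46 counted reactions of the class show a correction from +0.3 kcal/mol to +1.2 kcal/mol, median +0.8 kcal/mol; here it lies inside that range. Among these reactions a correction of +0.8 kcal/mol brought the electronic barrier to the one in free energy, within a margin of 0.5 kcal/mol, in at least four cases in five. Here: 4.6 kcal/mol plus 0.8 kcal/mol makes 5.4 kcal/mol, against 5.3 kcal/mol computed: 0.1 kcal/mol apart, inside the margin.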